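`[H]/[N:9]=[C:6](/[C:7](C)=[CH:2]\C)[N:4](N)N`

Two amino groups sit on N4, the nitrogen attached to C6 in the step drawn as `[H]/[N:9]=[C:6](/[C:7](C)=[CH:2]\C)[N:4](N)N>>C[CH:2]([C:7](C)=[C:6]=[NH:9])[N:4](N)N`. In this step a carbon-nitrogen bond forms, a carbon-nitrogen bond breaks, a carbon-carbon single bond becomes a double bond and a carbon-carbon double bond becomes a single bond; the steps of its class, steps that start from one molecule, taken from two public data sets and computed anew, all share this pattern of bonds between the same elements. For the class it counts which bonds change and which of them share an atom, nothing else in the molecule; no member has more than 9 non-hydrogen atoms. The reactant is an open-chain azadiene: N9, which bears one hydrogen, is doubly bonded to C6; C6 is singly bonded to C7; and C7, which carries a methyl group, is doubly bonded to C2, the end of the chain, where one hydrogen and a second methyl group sit. C6 has no hydrogen: its third substituent is N4. The N4-C6 bond breaks and the N4-C2 bond forms, which places N4 and its amino groups on C2, with C7 between the old point of attachment and the new one. C7-C2 drops to a single bond, and C6-C7 rises to a double bond. At the saddle point, four of the five labelled atoms form a ring, and the other labelled atom lies outside it. The product is a ketenimine: C6 bears double bonds to C7 and N9 and no further substituent, while C2 is a saturated carbon bearing N4, a hydrogen, a methyl group and C7. The two barriers told here count from the minimum at the reactant end of the path; in this class one molecule passes through the saddle point; all at B3LYP-D3(BJ)/def2-SVP in the gas phase, the geometries and harmonic frequencies too. Vibrations keep half a quantum each even at absolute zero: the zero-point energy; its change on the way to the saddle point goes into the barrier. With zero-point energy the barrier of this step reads 54.9 kcal/mol, in electronic energy 56.7 kcal/mol: they differ by the correction, -1.8 kcal/mol. The class is counted over 165 steps: their median correction is -1.8 kcal/mol, and four in five of them fall between -2.9 kcal/mol and -1.1 kcal/mol; the step told here lies inside that range. A margin of 1.1 kcal/mol around the electronic barrier less 1.8 kcal/mol took in at least four in five of these steps: keep it for a further step. 56.7 kcal/mol less 1.8 kcal/mol leaves 54.9 kcal/mol; computed: 54.9 kcal/mol; the gap, 0.0 kcal/mol, lies inside the margin.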